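`Fc1cccc([S@@:8]([CH2:3][CH:2]=[CH2:5])=[O:4])c1`

Five atoms make up the ring in which the bonds change, S8, O4, C5, C2 and C3, in this reaction: `Fc1cccc([S@@:8]([CH2:3][CH:2]=[CH2:5])=[O:4])c1>>Fc1cccc([S:8][O:4][CH2:5][CH:2]=[CH2:3])c1`. The starting material is an allyl aryl sulfoxide. Its sulfur, S8, is drawn as a stereocentre and carries three groups: the oxygen O4 on a double bond, the allyl chain through its methylene carbon C3, and a benzene ring with a fluorine atom meta to sulfur. Along the chain, C3 is bonded to C2, and C2 is double-bonded to the terminal methylene carbon C5. Hydrogen is the only substituent on C3, C2 and C5. The oxygen O4 bonds to the terminal carbon of the chain: C5-O4 forms and C3-S8 breaks. In the same step, C5-C2 drops to a single bond, C2-C3 rises to a double bond, and S8-O4 drops to a single bond. The product is an allyl sulfenate ester: S8 now bears the aryl ring and O4, O4 bears C5, and C3 is the methylene end of the new double bond.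

For this reaction's class there is a card (a summary in numbers, counted over reactions of one class), made from 32 reactions that we computed ourselves; as drawn, each is a [2,3]-sigmatropic rearrangement of an allylic sulfoxide or selenoxide (the Mislow-Evans type); without exception they start from an allyl methyl sulfoxide with a group on the middle carbon or an (E) group on the far end carbon of the allyl part, or a sulfoxide with an unsubstituted allyl group and a carbon group other than methyl on sulfur; they have 11 to 15 non-hydrogen atoms in all. The setting: electronic energy, ωB97M-V/def2-TZVP//B3LYP-D3(BJ)/def2-SVP, the gas phase; a barrier is measured from the minimum at the reactant end of the path. 24.4 kcal/mol is the card's median barrier, and 23.0 kcal/mol to 26.3 kcal/mol holds eight of ten of its barriers. How far the median of the others carries as an estimate, the members show: left out in turn and given it, they are missed by 1.3 kcal/mol on the mean; for 81% of them it lies within two kcal/mol. Left out in its turn, this reaction is given 24.5 kcal/mol. Calculated, this reaction's barrier is 23.5 kcal/mol. Among the card's barriers this one lies inside the span that holds eight of ten. 1.0 kcal/mol too high: so the estimate came out, a miss smaller than the card's mean error of 1.3 kcal/mol. At the saddle point, the card has C5-O4 between 2.03 Å and 2.13 Å in eight of ten reactions and estimates 2.06 Å; calculated: 2.12 Å; the card has C3-S8 between 2.44 Å and 2.61 Å in eight of ten reactions and estimates 2.48 Å; calculated: 2.48 Å.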